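The groups around the reacting atoms can be read off the reaction as drawn: `COC(=O)C[C:1]1=[C:7](c2ccccc2)[O:6][C:5](=[O:8])[C:10]1=[O:2]>>COC(=O)C[C:1]([C:7](c1ccccc1)=[O:6])=[C:10]=[O:2].[C-:5]#[O+:8]`. The step drawn here, read from left to right, is a loss of carbon monoxide from a furan-2,3-dione to an alpha-oxoketene. The reactant, `COC(=O)C[C:1]1=[C:7](c2ccccc2)[O:6][C:5](=[O:8])[C:10]1=[O:2]`, has a five-membered ring of C1, C7, O6, C5 and C10. C7 bears the phenyl group and is joined by a double bond to C1, which bears a methylene group joined to a methyl ester. C5 and C10 are neighbouring carbonyl carbons: C5 carries O8 and stands between O6 and C10, giving an ester linkage within the ring, while C10 carries O2 and is bonded to C1, giving a ketone. Two bonds break, O6-C5 and C5-C10, and both lie at C5. C5 leaves the ring with O8 as carbon monoxide, `[C-]#[O+]`, drawn with a triple bond between the two atoms and with a formal negative charge on carbon and a formal positive charge on oxygen. The ring is open in the other product, `COC(=O)C[C:1](=[C:10]=[O:2])[C:7](=[O:6])c1ccccc1`. In it, C1-C7 drops to a single bond, O6-C7 rises to a double bond, and C10-C1 rises to a double bond. C7 now bears the phenyl group and O6 as a ketone carbonyl, and C10, with double bonds to C1 and O2, is the ketene carbon. On geometries from B3LYP-D3(BJ)/def2-SVP throughout: electronic energies in the gas phase, with barriers from the reactant at its lowest located minimum. -2.6 kcal/mol: by so much this step's barrier moves from B3LYP-D3(BJ)/def2-SVP, 35.4 kcal/mol, to ωB97M-V/def2-TZVP, 32.8 kcal/mol. Over 334 steps of the class, computed alike, that change has a median of -0.5 kcal/mol; its middle eight tenths run from -2.5 kcal/mol to +0.1 kcal/mol: this step lies under the lower end of that span. A small median move, -0.5 kcal/mol: the allowance is what to mind; what carries over to a next step computed alike is the barrier at B3LYP-D3(BJ)/def2-SVP plus the class's median, with an allowance of 2.0 kcal/mol, as an estimate of the barrier at ωB97M-V/def2-TZVP: of the steps counted, eight of ten or more bear that out. With nothing added this step's barriers at B3LYP-D3(BJ)/def2-SVP and at ωB97M-V/def2-TZVP lie 2.6 kcal/mol apart; the sum with the median, 34.9 kcal/mol, is 2.1 kcal/mol off, outside the allowance. This step belongs to the 334 steps counted.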